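Two bonds have to form in `[N-:5]=[N+:8]=[O:3].COc1cccc([C:7]#[CH:1])c1>>COc1cccc(-[c:7]2[o:3][n:8][n:5][cH:1]2)c1`: O3-C7 and N5-C1. The drawing marks none for breaking: O3 stays attached to N8, N8 stays attached to N5, and C7 stays attached to C1. The terminal oxygen O3 of `[N-:5]=[N+:8]=[O:3]` goes to C7, the alkyne carbon that carries the methoxy-substituted aryl ring. The terminal nitrogen N5 goes to C1, the alkyne carbon that carries hydrogen. O3, N8, N5, C1 and C7 thus make up a ring of five atoms in the product, and the formal charges drawn on N5 and N8 are gone. As drawn, from left to right, this step is a 1,3-dipolar cycloaddition of nitrous oxide to an alkyne.

How high is the barrier of this step? From which starting point is it counted? How far does the number move when the same geometries receive another treatment of the energy? Unless something else is named, barriers are counted from the separated molecules and given in electronic energy, in the gas phase, at ωB97M-V/def2-TZVP//B3LYP-D3(BJ)/def2-SVP. For the saddle point of this step, the calculation gives a 28.7 kcal/mol barrier above the separated molecules, in electronic energy at ωB97M-V/def2-TZVP//B3LYP-D3(BJ)/def2-SVP in the gas phase.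

The two partners also form a complex, and this minimum at the reactant end of the path is a starting point of its own. The same saddle point carries a 31.7 kcal/mol barrier above the complex of the two partners, in electronic energy at ωB97M-V/def2-TZVP//B3LYP-D3(BJ)/def2-SVP in the gas phase. The geometries come from B3LYP-D3(BJ)/def2-SVP, and the two starting points can be compared there as well. For this pair of zeros, counted from the complex of the two partners the barrier in electronic energy at B3LYP-D3(BJ)/def2-SVP in the gas phase is 4.5 kcal/mol higher than counted from the separated molecules. The depth of the complex is no sharp number here: in a double-zeta basis close partners borrow each other's basis functions, and that lowers both the complex and the transition state by a few kcal/mol against the separated molecules.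

Now the starting point stays fixed at the separated molecules and the geometries stay as they are, while the energy treatment changes. Side by side, on the geometries optimised at B3LYP-D3(BJ)/def2-SVP, the saddle point's and those of the minima on both sides, the barrier in electronic energy above the separated molecules in the gas phase comes to 22.8 kcal/mol at B3LYP-D3(BJ)/def2-SVP, 26.0 kcal/mol at B3LYP-D3(BJ)/def2-TZVP, 23.2 kcal/mol at PBE0-D3(BJ)/def2-SVP, 27.8 kcal/mol at ωB97X-D/def2-SVP and 28.7 kcal/mol at ωB97M-V/def2-TZVP. The first comparison keeps the functional and changes the basis set. Set against B3LYP-D3(BJ)/def2-SVP, B3LYP-D3(BJ)/def2-TZVP//B3LYP-D3(BJ)/def2-SVP raises the barrier, counted from the separated molecules, by 3.2 kcal/mol; both barriers are in electronic energy in the gas phase. The second keeps the basis set and changes the functional. Set against B3LYP-D3(BJ)/def2-SVP, PBE0-D3(BJ)/def2-SVP//B3LYP-D3(BJ)/def2-SVP moves the barrier, counted from the separated molecules, by 0.4 kcal/mol: the two values count as about the same; both barriers are in electronic energy in the gas phase. Another functional on that same basis set comes next. Set against B3LYP-D3(BJ)/def2-SVP, ωB97X-D/def2-SVP//B3LYP-D3(BJ)/def2-SVP raises the barrier, counted from the separated molecules, by 5.0 kcal/mol; both barriers are in electronic energy in the gas phase.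

Where does the step lead? The path ends with a -42.2 kcal/mol reaction energy between the minima at the two ends of the path, in electronic energy at B3LYP-D3(BJ)/def2-SVP in the gas phase. The ring closure has a -43.8 kcal/mol reaction energy between the minima at the two ends of the path, in electronic energy at ωB97M-V/def2-TZVP//B3LYP-D3(BJ)/def2-SVP in the gas phase.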